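`CC[N+:1](=[CH2:3])[O-:7].CC(=O)OC[C:9]#[C:6]C`

Five atoms make up the ring in which the bonds change: C3, N1, O7, C9 and C6. The reaction as drawn is `CC[N+:1](=[CH2:3])[O-:7].CC(=O)OC[C:9]#[C:6]C>>CC[N:1]1[CH2:3][C:6](C)=[C:9](COC(C)=O)[O:7]1`.

The step drawn here, read from left to right, is a 1,3-dipolar cycloaddition of a nitrone to an alkyne.

In the nitrone, N1 carries an ethyl group, a double bond to the methylene carbon C3 and a single bond to O7; N1 bears the positive formal charge and O7 the negative one. In the alkyne, C9 and C6 are joined by a triple bond; C6 carries a methyl group, and C9 a methylene group that holds the acetate ester. The two alkyne carbons bear different substituents, and the drawing assigns them: C3 goes to the methyl-bearing C6, and O7 goes to C9. Two bonds form, C3-C6 and O7-C9, and these close the ring. C3-N1 drops to a single bond. Around the ring of the product the atoms run N1, C3, C6, C9, O7, with O7 bonded back to N1. In that ring C6 and C9 are joined by a double bond, and the formal charges are gone. The ester group takes no part in the drawn bond changes; its bonds are the same on both sides of the arrow.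

Two matters stay open from the structures alone: how high the path climbs, and where along it the transition state lies. What follows is electronic energy at B3LYP-D3(BJ)/def2-SVP in the gas phase, with each barrier counted from the complex of the two partners, wherever nothing else is named, and bond orders are Wiberg bond orders in the IAO basis. The path has a single stage.

The atom pairs to look at are C3 with C6 and O7 with C9, the ends of the two new bonds. Once 1% of the stretch of the path in which the bonds change lies behind, the electronic energy at B3LYP-D3(BJ)/def2-SVP in the gas phase has come to 7.0 kcal/mol above the complex of the two partners; C3-C6 measures 2.70 Å (bond order 0.06), O7-C9 measures 2.48 Å (0.06).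

How high is the barrier of this step? For the step, the calculation finds a 15.8 kcal/mol barrier in electronic energy above the complex of the two partners at B3LYP-D3(BJ)/def2-SVP in the gas phase. Beside it stands an 18.8 kcal/mol barrier in electronic energy above the complex of the two partners at ωB97M-V/def2-TZVP//B3LYP-D3(BJ)/def2-SVP in the gas phase.

Where does the transition state lie? The transition state lies at 41% of the stretch of the path in which the bonds change.

And how far have the bond changes come at that point? Judged by how far the bond changes have come at the transition state, 32% on average (under 40% early, over 60% late), the transition state is early; the per cent of the stretch says where it lies on the way, which is another measure.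

Once again the atoms to look at are C3 and C6, and O7 and C9. Once 73% of the stretch of the path in which the bonds change lies behind, the electronic energy at B3LYP-D3(BJ)/def2-SVP in the gas phase has come to 3.2 kcal/mol below the complex of the two partners; C3-C6 measures 1.70 Å (bond order 0.84), O7-C9 measures 1.80 Å (0.71).

The point at 73% of that stretch is not the path's end: its energy stands 37.7 kcal/mol above the minimum at the product end of the path. The step as a whole has a reaction energy that comes to -40.9 kcal/mol in electronic energy between the minima at the two ends of the path at B3LYP-D3(BJ)/def2-SVP in the gas phase.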